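The bonds to be made and broken carry their atom labels in `C[Si](C)(C)C[CH2:4][CH2:6][S@:5](C)=[O:8]>>C[S:5][OH:8].C[Si](C)(C)C[CH:4]=[CH2:6]`. The step drawn here, read from left to right, is a sulfoxide syn elimination. H4-O8 forms, and H4-C4 and C6-S5 break, in the same step. The reactant is one neutral molecule, with no formal charge drawn on any atom. Its sulfur, S5, carries a methyl group, the oxygen O8 and the chain carbon C6, and it is drawn with a defined configuration. From S5 a chain of three carbons runs to silicon: C6, then C4, then a further methylene group, which is attached to the silicon of a trimethylsilyl group. C6 and C4 are both methylene carbons with two hydrogens each, and H4 is one of the two on C4. The silicon is thus attached to the carbon next to C4 and to neither reacting carbon itself. Along the drawn bonds the reacting atoms run in the sequence H4, C4, C6, S5, O8, with H4 at one end and O8 at the other. The methyl group on S5 and the three methyl groups on silicon stay unchanged throughout. Two molecules result from the one. The first is methanesulfenic acid, in which S5-O8 drops to a single bond: S5 bears the methyl group and O8, and O8 now bears the former H4. The second is allyltrimethylsilane, in which C4-C6 rises to a double bond: C4 bears one hydrogen and the carbon leading to silicon, and C6 is a terminal methylene carbon. Geometries from B3LYP-D3(BJ)/def2-SVP; on them electronic energies in the gas phase, barriers from the reactant at its lowest located minimum. This step's barrier is 33.9 kcal/mol at M06-2X/def2-TZVP and 35.4 kcal/mol at ωB97M-V/def2-TZVP: it moves by +1.5 kcal/mol. The 62 steps of its class computed alike show +1.6 kcal/mol in the median for that change, eight of ten between +1.2 kcal/mol and +1.8 kcal/mol: this step lies inside that span. What to allow for on a next step of this class computed alike: 0.4 kcal/mol around the barrier at M06-2X/def2-TZVP with the class's median added, as in eight of ten or more of these steps. On this step itself 33.9 kcal/mol with the median added gives 35.5 kcal/mol, 0.1 kcal/mol from the 35.4 kcal/mol at ωB97M-V/def2-TZVP: within that allowance; taken as it is, the barrier at M06-2X/def2-TZVP misses that at ωB97M-V/def2-TZVP by 1.5 kcal/mol; this step is one of the 62 steps counted.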